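`C[C:7]([C:4]#[CH:2])=[CH2:8].[H][H]`

What happens to the transfer of two hydrogens from a hydrogen molecule when an amino group takes the place of the hydrogen on C2?

The two structures differ in one group: the hydrogen member starts from `[CH:2]#[C:4][C:7](=[CH2:8])C`, the amino member from `[CH2:8]=[C:7](C)[C:4]#[C:2]N`, and the group on C2 is the whole difference. Let us read the step off the drawing. C2 is the outer end of the triple bond, C4 its inner end, C7 carries the methyl group, and C8 is the methylene end of the double bond. Both members take up the same partner, `[H][H]`. Two new bonds form, C8-Ha and C2-Hb, and Ha-Hb breaks. C7-C4 rises to a double bond, C2-C4 drops to a double bond and C8-C7 drops to a single bond. The reacting atoms make a ring of six atoms at the transition state. Now look at where the new group stands: directly on C2, an atom that gains a bond in this step.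

That leaves several open questions. What happens to the barrier? What happens to the new bond on C2? Does anything change at C8, at the other end of the ring? Where does the step end?

Let us begin with the energies, and with how they are counted: barriers are counted from the complex of the two partners; unless something else is named they are given in electronic energy, in the gas phase, at ωB97M-V/def2-TZVP//B3LYP-D3(BJ)/def2-SVP. Turning to the barrier of the step, the calculation finds that from the hydrogen member to the amino member the barrier in electronic energy above the complex of the two partners at ωB97M-V/def2-TZVP//B3LYP-D3(BJ)/def2-SVP in the gas phase goes down by 1.8 kcal/mol, from 42.2 kcal/mol to 40.4 kcal/mol.

Now take the transition state of each member, bond by bond. One convention comes in here: by bond order is meant the Wiberg bond order in the IAO basis, at B3LYP-D3(BJ)/def2-SVP. Start with C2-Hb, the new bond on the atom that carries the group. How long is it? C2-Hb at the transition state of the hydrogen member, 1.52 Å, and that bond at the transition state of the amino member, 1.53 Å, are about the same. How far has it come? The share of its change in bond order that C2-Hb has made at the transition state of the hydrogen member, 41%, and that at the transition state of the amino member, 39%, are about the same.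

Then go across the ring to C8-Ha. What is its length? C8-Ha at the transition state of the hydrogen member, 1.64 Å, and that bond at the transition state of the amino member, 1.65 Å, are about the same. And its progress? The share of its change in bond order that C8-Ha has made at the transition state of the hydrogen member, 37%, and that at the transition state of the amino member, 35%, are about the same.

The bond that breaks is Ha-Hb in the hydrogen member and Hb-Ha in the amino member. What is its length? Ha-Hb at the transition state of the hydrogen member, 0.97 Å, and Hb-Ha at the transition state of the amino member, 0.95 Å, are about the same. And its progress? The share of its change in bond order that Ha-Hb has made at the transition state of the hydrogen member, 47%, and the share of its change in bond order that Hb-Ha has made at the transition state of the amino member, 45%, are about the same.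

Now set the two new bonds against each other inside each member. By length, C2-Hb at the transition state of the hydrogen member, 1.52 Å, is shorter than C8-Ha, 1.64 Å, and C8-Ha at the transition state of the amino member, 1.65 Å, is longer than C2-Hb, 1.53 Å. By progress, at the transition state of the hydrogen member, C2-Hb and C8-Ha are about equally far along, and C2-Hb and C8-Ha are about equally far along at the transition state of the amino member.

Where does each saddle point lie on its own path? The transition state of the hydrogen member is central, and the transition state of the amino member is early.

As for the end of the step, in the calculation the reaction energy in electronic energy between the minima at the two ends of the path at ωB97M-V/def2-TZVP//B3LYP-D3(BJ)/def2-SVP in the gas phase for the hydrogen member, -39.1 kcal/mol, is lower than that for the amino member, -37.7 kcal/mol.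

You can also compare the barriers at the level of the geometry. The calculation has a barrier for the hydrogen member of 36.3 kcal/mol in electronic energy above the complex of the two partners at B3LYP-D3(BJ)/def2-SVP in the gas phase. Beside it stands a barrier for the amino member of 34.7 kcal/mol in electronic energy above the complex of the two partners at B3LYP-D3(BJ)/def2-SVP in the gas phase.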